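Start with what you can read off the board. Partner A is `[CH:9]#[C:7]C(OC)OC`, which bears C7 and C9, and partner B is `C[S:4][OH:1]`, which bears O1, S4 and H1. In partner A, C9 is the end of the triple bond and carries one hydrogen, while C7 carries a carbon that bears two methoxy groups. In partner B, S4 carries a methyl group and O1, and O1 carries H1. Now write out the whole change: `COC(OC)[C:7]#[CH:9].C[S:4][OH:1]>>COC(OC)[C:7](=[CH2:9])[S@@:4](C)=[O:1]`. As drawn, from left to right, this step is a syn addition of a sulfenic acid to an alkyne over five centres, giving the vinyl sulfoxide.

What has to happen? C9-H1 forms, C7-S4 forms and O1-H1 breaks, and C9-C7 is drawn as a triple bond on the left and a double bond on the right, while S4-O1 is drawn as a single bond on the left and a double bond on the right. Now you have three questions to keep in mind. How far has each of these bonds come at the saddle point? Does the hydrogen leave O1 in step with its arrival at C9? Which partner gives electrons?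

One convention before we go on: the bond orders are of Wiberg's kind, in the IAO basis and the charges are IAO charges, at B3LYP-D3(BJ)/def2-SVP.

What does the saddle point look like? The optimised structure has lengths of 1.59 Å for C9-H1 and 2.32 Å for C7-S4 and 1.08 Å for O1-H1 at the transition state. For scale, you have an O1-H1 distance of 0.97 Å at the reactant end of the path, and on the other side a C9-H1 distance of 1.10 Å at the product end of the path and a C7-S4 distance of 1.84 Å.

How far has each bond travelled? C9-H1 has made 26% of its change in bond order at the transition state, C7-S4 has made 45% of its change in bond order and O1-H1 has made 27% of its change in bond order. And the hydrogen in transit? Along the path O1-H1 and C9-H1 change together. Where does this point lie between the two ends? The saddle point is early, and along the path the bonds change in one stage.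

Now the electrons. Which way do they go? Partner B has given up 0.22 e of charge at the transition state, and partner A has taken up 0.22 e of charge at the transition state. You can see this at sulfur too, where the path goes from S4 with a charge of 0.32 e at the reactant end of the path to S4 with a charge of 0.63 e at the transition state.

Only now do we ask about energy. Here the level is ωB97M-V/def2-TZVP//B3LYP-D3(BJ)/def2-SVP in the gas phase, energies are told in electronic energy and a barrier is measured from the complex of the two partners, save where something else is named. How high is the pass? The calculation gives a barrier that comes to 16.1 kcal/mol above the complex of the two partners, in electronic energy at ωB97M-V/def2-TZVP//B3LYP-D3(BJ)/def2-SVP in the gas phase.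

What does it cost to bend each partner into shape? In the computed structures, the electronic distortion energy of partner B at B3LYP-D3(BJ)/def2-SVP in the gas phase, 9.5 kcal/mol, is smaller than that of partner A, 18.0 kcal/mol. How does that cost stand against the attraction between the two bent partners? The 18.0 kcal/mol of electronic energy to distort partner A, the 9.5 kcal/mol of electronic energy to distort partner B and the electronic interaction energy of -25.3 kcal/mol between them add up to the barrier of 2.2 kcal/mol in electronic energy above the separated molecules at B3LYP-D3(BJ)/def2-SVP in the gas phase.

And where does the step end? The path closes with a reaction energy of -27.5 kcal/mol between the minima at the two ends of the path, in electronic energy at ωB97M-V/def2-TZVP//B3LYP-D3(BJ)/def2-SVP in the gas phase.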